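`FC(F)[C:6]#[CH:8].C[S:2][OH:3]`

Let us put the two partners on the board and read them slowly. The alkyne has the difluoromethyl group on C6, and at its terminal carbon, C8, it has a hydrogen of its own. The other partner has a methyl group on S2, which also carries O3, and O3 carries H3. We write the whole step out as `FC(F)[C:6]#[CH:8].C[S:2][OH:3]>>C[S@:2]([C:6](C(F)F)=[CH2:8])=[O:3]`.

As drawn, from left to right, this step is a syn addition of a sulfenic acid to an alkyne over five centres, giving the vinyl sulfoxide.

Now we compare the two sides atom by atom. On the right the former H3 stands on C8 and S2 stands on C6, and O3 stays on S2 with H3 gone. The methyl group stays on S2, the difluoromethyl group stays on C6, and C8 now carries two hydrogens. So C8-H3 forms, C6-S2 forms and O3-H3 breaks: two bonds form and one breaks. Between C6 and C8 the drawing has a triple bond on the left and a double bond on the right, and between S2 and O3 it has a single bond on the left and a double bond on the right. The drawing leaves open how these changes run along the path and how high the path climbs, and we take that up one question at a time.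

We need our conventions on the board. The level is B3LYP-D3(BJ)/def2-SVP in the gas phase, the energies are given in electronic energy and a barrier is counted from the complex of the two partners, unless something else is named. For the bonds, by bond order is meant the Wiberg bond order in the IAO basis.

We keep our eyes on C8-H3, C6-S2 and O3-H3. Once 25% of the stretch of the path in which the bonds change lies behind, the electronic energy at B3LYP-D3(BJ)/def2-SVP in the gas phase has come to 7.1 kcal/mol above the complex of the two partners; C8-H3 measures 1.85 Å (bond order 0.09), C6-S2 measures 2.61 Å (0.14), O3-H3 measures 1.00 Å (0.77).

Where does the transition state lie? 56% of the stretch of the path in which the bonds change lies before the transition state. At that transition state the calculation finds a barrier that comes to 11.3 kcal/mol in electronic energy above the complex of the two partners at B3LYP-D3(BJ)/def2-SVP in the gas phase. Beside it stands a barrier that comes to 14.3 kcal/mol in electronic energy above the complex of the two partners at ωB97M-V/def2-TZVP//B3LYP-D3(BJ)/def2-SVP in the gas phase.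

And how far have the bonds come at that point? The three forming and breaking bonds have made 36% of their change in bond order at the transition state, on average: by that measure (under 40% early, over 60% late) it is early; where it lies on the way, in per cent of the stretch, is another measure.

Do O3-H3 and C8-H3 change together, or one after the other? Along the path O3-H3 and C8-H3 change together. Along the path the bonds change in one stage.

Where does C6-S2 stand at the transition state? C6-S2 is further along than C8-H3 at the transition state, and at the transition state, C6-S2 is further along than O3-H3.

Next we look again at H3, with its two neighbours O3 and C8, and at S2 with C6. Once 99% of the stretch of the path in which the bonds change lies behind, the electronic energy at B3LYP-D3(BJ)/def2-SVP in the gas phase has come to 16.0 kcal/mol below the complex of the two partners; C8-H3 measures 1.10 Å (bond order 0.89), C6-S2 measures 1.98 Å (0.77), O3-H3 measures 1.97 Å (0.05).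

From the point at 99% of that stretch the energy has 6.2 kcal/mol yet to fall to the minimum at the product end of the path. The step comes out with a reaction energy of -22.2 kcal/mol in electronic energy between the minima at the two ends of the path at B3LYP-D3(BJ)/def2-SVP in the gas phase. A basis as small as def2-SVP describes oxidised sulfur poorly. For steps of this kind the more reliable ωB97M-V/def2-TZVP puts the reaction energy about 7 kcal/mol lower than B3LYP-D3(BJ)/def2-SVP does, which would make it about -29 kcal/mol for this step.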